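`c1coc(-c2cc[c:1]([N:2]=[N+:6]=[N-:4])[n:7]c2)n1>>c1coc(-c2cc[c:1]3[n:2][n:6][n:4][n:7]3c2)n1`

`CC(C)(C)c1cc[c:1]([N:2]=[N+:6]=[N-:4])[n:7]c1>>CC(C)(C)c1cc[c:1]2[n:2][n:6][n:4][n:7]2c1`

Each of the two reactions drawn here, read from left to right, is an azide-tetrazole ring closure.

A single group separates the two structures: the oxazol-2-yl member carries a five-membered oxazole ring, joined through the carbon between its oxygen and its nitrogen, where the tert-butyl member carries a quaternary carbon with three methyl groups. Everything else in the two reactants is alike. Each is a pyridine with an azide group on C1, the ring carbon next to the ring nitrogen N7. The azide chain runs from N2 on C1 through N6 to the terminal atom N4, with a formal positive charge on N6 and a formal negative charge on N4. In both members, N4 bonds to N7: the N7-N4 bond forms, and no bond breaks. The changed group stands on the ring carbon para to C1, with one unlabelled ring carbon between that position and N7. It therefore sits on no reacting atom and next to none. Each product is a neutral fused bicycle, in which a five-membered tetrazole ring of C1, N2, N6, N4 and N7, four of them nitrogens, shares C1 and N7 with the six-membered ring.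

The energies in both media rest on the geometries optimised in the gas phase; electronic energy and the level B3LYP-D3(BJ)/def2-SVP hold for every barrier here; for either member a barrier is the height above the reactant at its lowest located minimum; at 1.0 kcal/mol or less a gap counts as too close to call. The oxazol-2-yl member comes to a barrier of 20.8 kcal/mol in the gas phase, the tert-butyl member to one of 20.0 kcal/mol, a gap of 0.8 kcal/mol: too close to call. In a conductor-like polarizable continuum model of acetonitrile one finds a barrier of 19.7 kcal/mol for the oxazol-2-yl member and of 18.5 kcal/mol for the tert-butyl member: the tert-butyl member has the lower one, by 1.2 kcal/mol. Set against the gas phase, the conductor-like model of acetonitrile moves the oxazol-2-yl member's barrier by -1.1 kcal/mol and the tert-butyl member's by -1.5 kcal/mol; the tert-butyl member's barrier less the oxazol-2-yl member's makes a gap of -0.8 kcal/mol before the change and of -1.2 kcal/mol after, a move of 0.4 kcal/mol. For the 424 pairs counted in this class, which 368 reactions make up, the same change of medium moves a barrier by 1.0 kcal/mol in the median and a pair's gap by 0.3 kcal/mol, sizes without sign; eight of ten gaps move by 0.5 kcal/mol or less; the order that is called in the gas phase, in 82 pairs, stands in the conductor-like model of acetonitrile in 59, is turned round in none and is too close to call in 23; the count holds this pair too. With a further pair of the class in view, what the gap is in the gas phase serves as the estimate in the conductor-like model of acetonitrile, and 0.5 kcal/mol is what eight of ten keep within; against a gap's 0.3 kcal/mol, a barrier's own median move is 1.0 kcal/mol: twice as much or more; what is counted is how the change of medium carries through a pair, not the error of the continuum model. With 0.4 kcal/mol, the move of this pair's gap lies within the 0.5 kcal/mol that eight of ten keep; the order of the two is too close to call in the gas phase and called in the conductor-like model of acetonitrile, with the tert-butyl member the lower.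

How often such an estimate holds was counted on some computed cases of the class; for further cases it may hold less often.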